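`COC[C:4](=[S:7])[O:8][c:6]1ccccc1`

Consider first what the drawing offers. On C4 sit a methoxymethyl group, a double bond to S7 and a single bond to O8; O8 carries a phenyl ring through its ring carbon C6. The step is drawn as `COC[C:4](=[S:7])[O:8][c:6]1ccccc1>>COC[C:4]([S:7][c:6]1ccccc1)=[O:8]`. As drawn, from left to right, this step is a 1,3 shift of an aryl group from oxygen to sulfur in O-aryl thiono compounds. As drawn, C6-S7 forms and C6-O8 breaks, while O8-C4 rises to a double bond and C4-S7 drops to a single bond. The methoxymethyl group stays on C4 in the product, and C6 is the one ring atom that changes its partner. Two matters stay open from the drawing alone. How many stages does the path have, and how far has each of the two bonds come at the saddle point?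

The calculation locates a saddle point with a single imaginary frequency of 566i cm-1, and the path has a single stage. The optimised structure has C6-S7 at 2.32 Å and C6-O8 at 1.88 Å at the transition state. The reference distances are C6-O8 at 1.39 Å at the reactant end of the path and C6-S7 at 1.78 Å at the product end of the path.

To follow the bonding as well as the distances, by bond order is meant the Wiberg bond order in the IAO basis, by charge the IAO charge, at B3LYP-D3(BJ)/def2-SVP. Between the ring carbon and its two neighbours, the saddle point has a C6-S7 bond order of 0.52 at the transition state and a C6-O8 bond order of 0.42. Around C4, the same structure has an O8-C4 bond order of 1.48 and a C4-S7 bond order of 1.39. As for progress, C6-S7 stands at 51% of its change in bond order, and C6-O8 stands at 55% of its change in bond order. C6-O8 and C6-S7 are about equally far along at the transition state. The two forming and breaking bonds have made 53% of their change in bond order on average at the transition state, and the saddle point is central.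

What of the charge on the two heteroatoms on the way to the saddle point? The calculation sets a charge of -0.28 e on O8 at the reactant end of the path beside a charge of -0.36 e on O8 at the transition state. Sulfur has a charge of -0.12 e on S7 at the reactant end of the path beside a charge of -0.03 e on S7 at the transition state.

How high is this saddle point, and where does the step end? Here the level is ωB97M-V/def2-TZVP//B3LYP-D3(BJ)/def2-SVP in the gas phase, energies are told in free energy (low modes after Grimme, 1 M) and a barrier is measured from the minimum at the reactant end of the path, save where something else is named. The climb to it comes to a 42.1 kcal/mol barrier at ωB97M-V/def2-TZVP//B3LYP-D3(BJ)/def2-SVP in the gas phase, in free energy (low modes after Grimme, 1 M), above the minimum at the reactant end of the path. The step closes with a -13.6 kcal/mol reaction energy at ωB97M-V/def2-TZVP//B3LYP-D3(BJ)/def2-SVP in the gas phase, in free energy (low modes after Grimme, 1 M), between the minima at the two ends of the path.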